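`O=[CH:3][NH:2]C[C:4](=O)[OH:1]`

Make N2-C4 and C3-O1, break C4-O1 and N2-C3: those are the four changes you have to follow in this reaction: `O=[CH:3][NH:2]C[C:4](=O)[OH:1]>>O=[C:4]1C[NH:2]1.O=[CH:3][OH:1]`. In this step a carbon-nitrogen bond forms, a carbon-oxygen bond forms, a carbon-nitrogen bond breaks and a carbon-oxygen bond breaks; the steps of its class, steps that start from one molecule, taken from two public data sets and computed anew, all share this pattern of bonds between the same elements. Of a structure only the changing bonds, and which of them have an atom in common, decide on membership; 10 non-hydrogen atoms is the largest member's size.

What are you looking at? The reactant is glycine with a formyl group on its nitrogen. Read it along the chain. C3 is the formyl carbon, bearing one hydrogen and a doubly bonded oxygen. It is joined to N2, which bears one hydrogen and links on to an unlabelled methylene carbon. That carbon is joined to C4, the carboxyl carbon, which bears a doubly bonded oxygen and the hydroxyl oxygen O1.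

Where does each atom end up? N2-C3 breaks and N2-C4 forms; C4-O1 breaks and C3-O1 forms. What comes out is two molecules. The new bond N2-C4 closes a three-membered ring of N2, the methylene carbon and C4, an aziridinone, in which C4 now bears only its doubly bonded oxygen outside the ring. The new bond C3-O1 makes formic acid, with C3 now bearing the hydroxyl group. At the saddle point the reacting atoms N2, C3, O1 and C4 form a ring of four atoms.

On geometries from B3LYP-D3(BJ)/def2-SVP throughout: electronic energies in the gas phase, with barriers from the minimum at the reactant end of the path. The barrier of this step: 94.1 kcal/mol at B3LYP/def2-SVP; 93.3 kcal/mol at B3LYP-D3(BJ)/def2-SVP; the move, -0.8 kcal/mol. That move has a median of -0.2 kcal/mol in its class (107 steps computed alike) and runs from -0.8 kcal/mol to +0.3 kcal/mol in eight of ten: this step lies at the lower edge of that span. In the median the class hardly moves, by -0.2 kcal/mol: what matters is the allowance; what carries over to a next step computed alike is the barrier at B3LYP/def2-SVP plus the class's median, with an allowance of 0.6 kcal/mol, as an estimate of the barrier at B3LYP-D3(BJ)/def2-SVP: it held in eight of ten or more of these steps. With nothing added this step's barriers at B3LYP/def2-SVP and at B3LYP-D3(BJ)/def2-SVP lie 0.8 kcal/mol apart; with the median added the sum reads 93.9 kcal/mol and misses by 0.6 kcal/mol: within the allowance. This step is one of the 107 steps counted.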